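How far have the two new bonds come by the time this pair reaches its saddle point? We start from the drawing: `C[C:9]#[N+:3][CH2-:1].C[C:2](C)=[N:8]C1CC1>>C[C:9]1=[N:3][CH2:1][N:8](C2CC2)[C:2]1(C)C`. As drawn, from left to right, this step is a 1,3-dipolar cycloaddition of a nitrile ylide to an imine. Partner A is `[CH2-:1][N+:3]#[C:9]C`, which bears C1, N3 and C9, and partner B is `C[C:2](C)=[N:8]C1CC1`, which bears C2 and N8.

Let us walk around the reacting atoms. On partner A, C9 carries a methyl group and a triple bond to N3, which holds the formal positive charge. N3 is joined to C1, a methylene end with the formal negative charge. On partner B, C2 carries two methyl groups and a double bond to N8, and N8 carries a cyclopropyl group. Two bonds form, C9-C2 and C1-N8. C2-N8 drops to a single bond, and in the product the triple bond at N3 appears as a double bond. The ring of the product has five atoms.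

That drawing leaves several questions open. How close do the reacting atoms stand at the saddle point? Does the path run through one stage or more? Which partner gives electrons, and what does it cost to bend each partner into shape?

Distances come first. The optimised structure has lengths of 2.30 Å for C9-C2 and 2.38 Å for C1-N8 at the transition state. For comparison, we write beside them C9-C2 at 1.53 Å at the product end of the path and C1-N8 at 1.46 Å.

To say how far each bond has come, we turn to bond orders, and the charges are IAO charges and the bond orders are of Wiberg's kind, in the IAO basis, at B3LYP-D3(BJ)/def2-SVP. The bond order of C9-C2 at the transition state, 0.27, and that of C1-N8, 0.22, are about the same. In terms of progress, C9-C2 has made 28% of its change in bond order at the transition state, and C1-N8 has made 22% of its change in bond order. Where, then, does this point lie between reactants and product? The transition state is early. We look next at two bonds already present in the partners, C2-N8 and C1-N3. The saddle point has a C2-N8 bond order of 1.59 at the transition state, alongside a C1-N3 bond order of 1.51. Along the path the bonds change in one stage, with a synchronicity of 0.87 at the transition state.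

Now the direction of electron flow. Partner A has given up 0.14 e of charge at the transition state, and partner B has taken up 0.14 e of charge at the transition state.

Energies are the last thing on our board. Before any of them, we fix our terms: unless the sentence names something else, read every energy as enthalpy at ωB97M-V/def2-TZVP on geometries from B3LYP-D3(BJ)/def2-SVP in the gas phase and every barrier as measured from the separated molecules. What does the bending cost each partner? The electronic distortion energy of partner B at B3LYP-D3(BJ)/def2-SVP in the gas phase, 8.0 kcal/mol, is smaller than that of partner A, 12.5 kcal/mol. Against that cost stands an electronic interaction energy of -14.5 kcal/mol between the two distorted partners at the transition state at B3LYP-D3(BJ)/def2-SVP in the gas phase.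

How high is the pass itself? The calculation gives a barrier of 8.8 kcal/mol at ωB97M-V/def2-TZVP//B3LYP-D3(BJ)/def2-SVP in the gas phase, in enthalpy, above the separated molecules. And where does the step end? Beyond the pass we reach the ring, with a reaction energy of -62.7 kcal/mol at ωB97M-V/def2-TZVP//B3LYP-D3(BJ)/def2-SVP in the gas phase, in enthalpy, between the separate, relaxed molecules of the two sides.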